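Before any energy, look at what sits on the reacting atoms in the drawing: `[CH:3]#[N+:5][NH-:9].C1COC([C:6]#[N:4])O1>>C1COC([c:6]2[nH:9][n:5][cH:3][n:4]2)O1`. The step drawn here, read from left to right, is a 1,3-dipolar cycloaddition of a nitrile imine to a nitrile. In the nitrile imine, C3 carries one hydrogen and is triple-bonded to N5. N5 has no substituent of its own and bears the formal plus charge. It is joined to N9, which carries one hydrogen and the formal minus charge. So the nitrile imine has a hydrogen at each of its two ends and no carbon group on either. The other partner holds a cyano group, with C6 triple-bonded to N4, and N4 has nothing else attached. C6 is bonded to one further carbon, which carries a hydrogen and stands between the two oxygens of a dioxolane ring. That ring has five atoms, three carbons and two oxygens, and none of its bonds changes in this step. Two bonds form: C3-N4 forms between one end of the nitrile imine and the nitrogen of the cyano group, and N9-C6 forms between the other end and the carbon of the cyano group. The drawn triple bonds C3-N5 and N4-C6 are triple no longer in the product. At the saddle point, C3, N5, N9, C6 and N4 form a ring of five atoms. What is new in the product is a triazole ring of three nitrogens and two carbons, with the formal charges gone. C3 and N9 each keep their hydrogen, and the dioxolane ring stands on C6. The geometries come from B3LYP-D3(BJ)/def2-SVP; the barriers, electronic energies in the gas phase, count from the separated molecules. -4.6 kcal/mol: by so much this step's barrier moves from B3LYP/def2-SVP, 8.8 kcal/mol, to B3LYP-D3(BJ)/def2-SVP, 4.2 kcal/mol. The 32 steps of its class computed alike show -5.5 kcal/mol in the median for that change, eight of ten between -6.8 kcal/mol and -4.6 kcal/mol: this step lies at the upper edge of that span. The barrier at B3LYP/def2-SVP with the class's median added came within 1.3 kcal/mol of the barrier at B3LYP-D3(BJ)/def2-SVP in eight of ten or more of these steps: allow for as much on a next step of the class. On this step itself 8.8 kcal/mol with the median added gives 3.3 kcal/mol, 0.9 kcal/mol from the 4.2 kcal/mol at B3LYP-D3(BJ)/def2-SVP: within that allowance; taken as it is, the barrier at B3LYP/def2-SVP misses that at B3LYP-D3(BJ)/def2-SVP by 4.6 kcal/mol; this step is itself among the 32 steps counted.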